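Which bonds have to be made and broken in `C/[N:5]=[N+:3](\C)[N-:9]C(=O)C(F)(F)F.C=CC[CH:4]=[CH2:7]>>C=CC[C@H:4]1[N:9](C(=O)C(F)(F)F)[N:3](C)[N:5](C)[CH2:7]1`, and what barrier does the step carry?

The step drawn here, read from left to right, is a 1,3-dipolar cycloaddition of an azimine to an alkene.

Two bonds have to form: N5-C7 and N9-C4. None is cut outright as drawn: N5-N3 drops to a single bond, and C7-C4 drops to a single bond. The azimine is an open chain of three nitrogens with N3 in the middle, bearing a methyl group and the formal positive charge. N5, at one end, carries the second methyl group and is drawn double-bonded to N3. N9, at the other end, carries the formal negative charge and a carbonyl group whose carbon bears a trifluoromethyl group. The diene has two alkene units joined through a single saturated carbon, and one of these units reacts: C7 is its methylene end, and C4, the carbon next to it, bears the allyl group. The product `C=CC[C@@H:4]1[CH2:7][N:5](C)[N:3](C)[N:9]1C(=O)C(F)(F)F` is a ring of five atoms, in the order N9, N3, N5, C7, C4, with formal charges gone from the nitrogens and C4 drawn as a stereocentre of one configuration. The transition state is exo, the reference group being the allyl group.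

A solvent model enters by single points alone, on the geometries optimised in the gas phase; the level is B3LYP-D3(BJ)/def2-SVP throughout, and the kind of energy is electronic; a barrier is counted from the separated molecules. In the gas phase this step's barrier is 4.1 kcal/mol; in a conductor-like polarizable continuum model of acetonitrile it is 8.3 kcal/mol: a change of +4.2 kcal/mol. With 203 steps of this class counted, the median of the shifts is +4.1 kcal/mol, and +1.7 kcal/mol to +6.3 kcal/mol is the span of eight in ten; this step, itself counted, lies within that span. As for a further step of this class, add 4.1 kcal/mol to the value in the gas phase, and the result estimates that step's barrier in the conductor-like model of acetonitrile, plus or minus 2.4 kcal/mol, the farthest that the span runs from its median; that margin is on the change of medium alone; at 2.4 kcal/mol the margin is over half of the median's 4.1 kcal/mol: the rule says which way the barrier shifts rather than how far. For the step at hand, 4.1 kcal/mol plus 4.1 kcal/mol gives 8.2 kcal/mol, while the conductor-like model of acetonitrile gives 8.3 kcal/mol; the two lie 0.1 kcal/mol apart, inside the margin; had nothing been added, 4.2 kcal/mol would lie between the two. With the geometries unchanged, a better level, ωB97M-V/def2-TZVP, gives this step a gas-phase barrier of 12.5 kcal/mol.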